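We begin with what the forecaster could see, which is this drawing and the level and medium of the calculation: `C/[N:8]=[C:2](\c1ccccc1Cl)[O:9][C:7](C)=O>>C[N:8]([C:2](c1ccccc1Cl)=[O:9])[C:7](C)=O`. It could see which bonds change, and it saw no number from the calculation. The step drawn here, read from left to right, is a Mumm rearrangement.

Let us read the board slowly. On the left, N8 carries a methyl group and is double-bonded to C2. C2 carries a chlorophenyl ring, with the chlorine on the ring carbon next to the point of attachment, and it is also bonded to O9. O9 is bonded to C7, the carbon of an acetyl group. So N8, C2, O9 and C7 already stand in one chain. On the right, N8 carries three carbon groups: the methyl group, C2 and C7. Reading the drawing, we see that N8-C7 forms and O9-C7 breaks. C2-O9 rises to a double bond, and C2-N8 drops to a single bond.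

Now we follow the forecaster's reasoning. The forecaster pictured a transition state closing this chain into a ring. The angles in that ring should be far from ideal. N8 would have to bend toward C7, and the acetyl carbon would have to pyramidalize. The forecaster judged N8 a reasonable nucleophile and C7 a decent electrophile. It reasoned that the new carbonyl at O9 would supply a strong driving force. The forecaster concluded that the barrier would stay within reach of a thermal calculation.

For the transition state itself, the forecaster expected N8-C7 and O9-C7 to be of similar length. It expected N8-C7 to be slightly the longer of the two, since the structure should have not yet fully committed. The forecaster reasoned that the exothermicity would pull the transition state toward the reactant side. It argued that the bond reorganization would keep the structure roughly midway. The forecaster concluded that the transition state would be central.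

Now we turn to the calculation, and we begin by fixing the ground rules: the level is ωB97M-V/def2-TZVP//B3LYP-D3(BJ)/def2-SVP in the gas phase and the energies are given in electronic energy, unless something else is named; a barrier is counted from the minimum at the reactant end of the path. For the climb on this path, the calculation gives an 18.3 kcal/mol barrier in electronic energy above the minimum at the reactant end of the path at ωB97M-V/def2-TZVP//B3LYP-D3(BJ)/def2-SVP in the gas phase. The blind forecast of 32.0 kcal/mol for the barrier in electronic energy above the minimum at the reactant end of the path at ωB97M-V/def2-TZVP//B3LYP-D3(BJ)/def2-SVP in the gas phase was 13.7 kcal/mol too high. For the step as a whole we have a reaction energy in electronic energy between the minima at the two ends of the path at ωB97M-V/def2-TZVP//B3LYP-D3(BJ)/def2-SVP in the gas phase that comes to -17.8 kcal/mol.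

We take the breaking bond next and read along the path, from O9-C7 measuring 1.39 Å at the reactant end of the path to O9-C7 measuring 1.76 Å at the transition state. The forecast of 1.90 Å for O9-C7 was 0.14 Å too long, which counts as a hit. The forming bond goes on the board with N8-C7 measuring 1.91 Å. The forecast of 1.95 Å for N8-C7 was 0.04 Å too long, which counts as a hit. At the far end of the path the optimised structure has N8-C7 measuring 1.42 Å at the product end of the path.

How far have the bonds come? We need one convention for that: charges are IAO charges and bond orders are Wiberg bond orders in the IAO basis, at B3LYP-D3(BJ)/def2-SVP. The two bonds at C7 show a bond order of 0.41 for N8-C7 at the transition state and a bond order of 0.48 for O9-C7. The two bonds at C2 show a bond order of 1.28 for C2-O9 and a bond order of 1.57 for C2-N8. On the charges, we write down O9 with a charge of -0.33 e at the reactant end of the path and O9 with a charge of -0.44 e at the transition state. Beside them we put N8 with a charge of -0.30 e at the reactant end of the path and N8 with a charge of -0.27 e at the transition state, and then C7 with a charge of 0.53 e at the reactant end of the path and C7 with a charge of 0.51 e at the transition state.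

Now we put the progress of each bond on the board. N8-C7 has covered 38% of the way to its product bond order. O9-C7 has covered 52% of the way to its product bond order. The two forming and breaking bonds have made 45% of their change in bond order on average. Alongside these we note a synchronicity of 0.85 at the transition state. As for the look of the transition state, the blind forecast that the transition state would be central holds: the transition state is central.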